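`[H]/N=[C:5](/[NH:6][CH3:2])[N:1](C)O`

The bonds C2-N1, C2-N6 and N1-C5 are those to be made and broken in `[H]/N=[C:5](/[NH:6][CH3:2])[N:1](C)O>>C[N:1](O)[CH3:2].N=[C:5]=[NH:6]`. Sorted by what happens to the bonds, this step stands with steps that start from one molecule, from a public data set, recomputed at one level, in which likewise a carbon-nitrogen bond forms, two carbon-nitrogen bonds break and a carbon-nitrogen single bond becomes a double bond. The sorting looks at the changing bonds and at which of them share an atom, at nothing beyond in the molecule; the members hold up to 10 non-hydrogen atoms. The reactant `[H]/N=[C:5](/[NH:6][CH3:2])[N:1](C)O` is a guanidine: C5 carries three nitrogen atoms, an unlabelled imine nitrogen through a double bond, and N6 and N1 through single bonds. The imine nitrogen bears one hydrogen. N6 bears one hydrogen and the methyl group whose carbon is C2. N1 bears a second methyl group and a hydroxyl group. C2 is a methyl carbon with three hydrogens, and on each side of the reaction it is bonded to one nitrogen: N6 in the reactant, N1 in the product. C2-N1 forms, while C2-N6 and N1-C5 break. N6-C5 rises to a double bond. At the saddle point the reacting atoms C2, N1, C5 and N6 form a ring of four atoms. The step gives two molecules. One of them, `C[N:1]([CH3:2])O`, is a hydroxylamine whose N1 bears two methyl groups and the hydroxyl group. The other, `N=[C:5]=[NH:6]`, is a carbodiimide: C5 now bears two nitrogen atoms, each through a double bond, and N6 bears one hydrogen as its only substituent beside C5. The two barriers told here count from the minimum at the reactant end of the path; in this class one molecule passes through the saddle point; all at B3LYP-D3(BJ)/def2-SVP in the gas phase, the geometries and harmonic frequencies too. No vibration is ever at rest; what all of them keep at absolute zero is the zero-point energy, and its change enters the barrier. This step's barrier: 82.8 kcal/mol in electronic energy, 79.5 kcal/mol with zero-point energy; the correction is -3.3 kcal/mol. The class is counted over 156 steps: their median correction is -2.5 kcal/mol, and four in five of them fall between -3.6 kcal/mol and -1.6 kcal/mol; the step told here lies inside that range. On a further step of the class take 2.5 kcal/mol off the electronic barrier and keep a margin of 1.1 kcal/mol: that held in at least four of five counted steps. What the median correction gives here, 80.3 kcal/mol, misses the computed 79.5 kcal/mol by 0.8 kcal/mol: inside the margin.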